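We put the step on the board: `N#Cc1ccc([N:3]=[N+:7]=[N-:1])cc1.CO/[CH:2]=[CH:5]/C>>CO[C@H:2]1[N:3](c2ccc(C#N)cc2)[N:7]=[N:1][C@@H:5]1C`. N3 of the azide carries a benzene ring, and a cyano group stands on that ring opposite N3. On the alkene, C2 carries a methoxy group and C5 carries a methyl group. As drawn, from left to right, this step is a 1,3-dipolar cycloaddition of an azide to an alkene. Two bonds form, N3-C2 and N1-C5, and the product holds a ring of five atoms. C2-C5 drops to a single bond, and N3-N7 drops to a single bond.

How high is the climb to the saddle point between these two ends? And once we have one number for it, what other numbers can that same saddle point carry, and where do they lie?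

At the top of the board we write the setting, unless another is named: electronic energy, ωB97M-V/def2-TZVP//B3LYP-D3(BJ)/def2-SVP, the gas phase, with a barrier measured from the separated molecules. Our starting figure from the calculation is a 17.8 kcal/mol barrier at ωB97M-V/def2-TZVP//B3LYP-D3(BJ)/def2-SVP in the gas phase, in electronic energy, above the separated molecules.

Now we go through the kinds of energy, one term at a time. Zero-point energy is the vibrational energy that a molecule keeps even in its lowest vibrational state. With that term included, we write an 18.6 kcal/mol barrier at ωB97M-V/def2-TZVP//B3LYP-D3(BJ)/def2-SVP in the gas phase, in electronic energy with zero-point energy, above the separated molecules. Enthalpy is the next entry, at an 18.3 kcal/mol barrier at ωB97M-V/def2-TZVP//B3LYP-D3(BJ)/def2-SVP in the gas phase, in enthalpy, above the separated molecules. The free energy enters as a 30.5 kcal/mol barrier at ωB97M-V/def2-TZVP//B3LYP-D3(BJ)/def2-SVP in the gas phase, in free energy (harmonic, 1 atm), above the separated molecules. A different treatment of the low modes brings us to a 31.9 kcal/mol barrier at ωB97M-V/def2-TZVP//B3LYP-D3(BJ)/def2-SVP in the gas phase, in free energy (low modes after Grimme, 1 atm), above the separated molecules. Each of these two free energies has a partner in the other standard state. The harmonic one becomes a 28.6 kcal/mol barrier at ωB97M-V/def2-TZVP//B3LYP-D3(BJ)/def2-SVP in the gas phase, in free energy (harmonic, 1 M), above the separated molecules. The low-mode one becomes a 30.0 kcal/mol barrier at ωB97M-V/def2-TZVP//B3LYP-D3(BJ)/def2-SVP in the gas phase, in free energy (low modes after Grimme, 1 M), above the separated molecules.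

What happens if we keep every geometry and ask other levels for the energy? With the saddle point and the minima on both sides kept as optimised at B3LYP-D3(BJ)/def2-SVP, the barrier in electronic energy above the separated molecules in the gas phase comes to 10.8 kcal/mol at B3LYP-D3(BJ)/def2-SVP, 16.2 kcal/mol at B3LYP/6-31G(d), 20.6 kcal/mol at M06-2X/def2-TZVP, 15.4 kcal/mol at ωB97X-D/def2-SVP and 17.8 kcal/mol at ωB97M-V/def2-TZVP. We take the shifts against the geometry's own level in turn. Line by line, set against B3LYP-D3(BJ)/def2-SVP, B3LYP/6-31G(d)//B3LYP-D3(BJ)/def2-SVP raises the barrier, counted from the separated molecules, by 5.4 kcal/mol; both barriers are in electronic energy in the gas phase. Next, set against B3LYP-D3(BJ)/def2-SVP, M06-2X/def2-TZVP//B3LYP-D3(BJ)/def2-SVP raises the barrier, counted from the separated molecules, by 9.8 kcal/mol; both barriers are in electronic energy in the gas phase. Then, set against B3LYP-D3(BJ)/def2-SVP, ωB97X-D/def2-SVP//B3LYP-D3(BJ)/def2-SVP raises the barrier, counted from the separated molecules, by 4.6 kcal/mol; both barriers are in electronic energy in the gas phase.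

Solvent enters at the end of the board, through continuum models. For the first pair, going from the gas phase to a conductor-like polarizable continuum model of acetonitrile at B3LYP-D3(BJ)/def2-SVP, in electronic energy, moves the barrier, counted from the separated molecules, by 0.4 kcal/mol: the two values count as about the same. Alongside that, going from the gas phase to the SMD (solvation model based on density) continuum model of acetonitrile at B3LYP-D3(BJ)/def2-SVP, in electronic energy, lowers the barrier, counted from the separated molecules, by 1.3 kcal/mol. For the remaining solvent, going from the gas phase to a conductor-like polarizable continuum model of toluene at B3LYP-D3(BJ)/def2-SVP, in electronic energy, moves the barrier, counted from the separated molecules, by 0.3 kcal/mol: the two values count as about the same. Its partner entry reads the same way: going from the gas phase to the SMD (solvation model based on density) continuum model of toluene at B3LYP-D3(BJ)/def2-SVP, in electronic energy, lowers the barrier, counted from the separated molecules, by 1.4 kcal/mol.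

And where does the step lead? The step has a -23.4 kcal/mol reaction energy at B3LYP-D3(BJ)/def2-SVP in the gas phase, in electronic energy, between the minima at the two ends of the path. The ring closure shows a -29.3 kcal/mol reaction energy at ωB97M-V/def2-TZVP//B3LYP-D3(BJ)/def2-SVP in the gas phase, in electronic energy, between the minima at the two ends of the path.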